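Reaction as drawn: `CC(C)(C)/[CH:4]=[CH:9]/[CH2:5][B:6](Cl)Cl>>CC(C)(C)[C@@H:4]([CH:9]=[CH2:5])[B:6](Cl)Cl`. Start with what sits at the reacting atoms. C4 is an alkene carbon with one hydrogen, and the tert-butyl group sits directly on it, joined through its unlabelled quaternary carbon. C9, the other carbon of the double bond, carries one hydrogen and is joined to C5. C5 is a methylene carbon and holds B6. B6 carries two chlorines, and C5 is its third substituent. The double bond is drawn trans, with the tert-butyl group and C5 on opposite sides of it.

The other side of the arrow is `[CH2:5]=[CH:9][C@@H:4]([B:6](Cl)Cl)C(C)(C)C`. Here C4 carries four different groups: the tert-butyl group, one hydrogen, B6 and C9. It is drawn with a defined configuration. C9 now belongs to a vinyl group whose end is C5, a methylene carbon with two hydrogens and nothing else on it apart from C9. B6 again has three substituents: the same two chlorines and a single carbon.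

As drawn, from left to right, this step is a 1,3-borotropic shift of an allylboron compound.

Now the account, bond by bond, so that I can redo it from the drawing alone. Take the three-carbon chain C4, C9, C5. In the reactant, boron is on one end of that chain and the double bond runs from the middle to the other end. In the product, both have swapped ends. B6-C4 forms. B6-C5 breaks. C5-C9 rises to a double bond. C9-C4 drops to a single bond. That makes one bond formed, one broken and two that change order, all within one molecule: reactant and product are isomers, and nothing enters or leaves.

Worth writing down what stays put. Both chlorines remain on boron, the tert-butyl group remains on C4, and every hydrogen keeps its carbon. The carbon holding boron does change in kind, though. In the reactant it is a methylene carbon next to the alkene. In the product it is a carbon with one hydrogen, directly bonded to the tert-butyl group and to the vinyl group.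

Counted from the minimum at the reactant end of the path, the energies are electronic, at B3LYP-D3(BJ)/def2-SVP in the gas phase; how far a bond has come is measured by the share made of its change in Wiberg bond order from end to end of the path. The barrier comes to 23.9 kcal/mol, the reaction energy to +3.4 kcal/mol. The saddle point has B6-C4 at 1.73 Å (bond order 0.67) and B6-C5 at 1.89 Å (bond order 0.54). 57%: so far, on the mean, the two forming and breaking bonds have come at the saddle point; over 135 steps of the class, computed alike, the median is 54%, and the middle eight tenths run from 49% to 59%: this step lies inside that span. Up to a reaction energy of +4.5 kcal/mol, their median, these steps make up the less uphill half, with saddle points at a median of 52%; the other half at 54%: 2 points apart, the less uphill half the less far along, but step by step the tie is weak (a correlation of +0.49 between reaction energy and progress; under +0.50): in this class the two halves do not part clearly; this step is of the less uphill half. Beside two other classes computed alike, from the most downhill on, each with its median reaction energy and the median of how far the bonds have come at its saddle points: an intramolecular Diels-Alder reaction, 342 steps: -36.4 kcal/mol, 35%; a 4 pi electrocyclic ring closure of a pentadienyl cation, 180 steps: -21.1 kcal/mol, 29%; this step's class, 135 steps: +4.5 kcal/mol, 54%. Within 5 points of the median of this step's class: there lie eight of ten or more of its steps, and so much a next step of the class has to allow for.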